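`C[C:8](O)=[O:5].[H]/N=[CH:1]/[O:9]C`

The bonds to be made and broken, between the labelled atoms C1, O5, C8 and O9, stand in `C[C:8](O)=[O:5].[H]/N=[CH:1]/[O:9]C>>[H]/N=[CH:1]/[O:5][C:8](C)(O)[O:9]C`. Two carbon-oxygen bonds form, a carbon-oxygen bond breaks and a carbon-oxygen double bond becomes a single bond: this pattern the step shares with the other members of its class, steps that start from two molecules, all from a public data set, all recomputed alike. The sorting looks at the changing bonds and at which of them share an atom, at nothing beyond in the molecules; the members hold up to 10 non-hydrogen atoms. One molecule is acetic acid, `C[C:8](=[O:5])O`. Its carboxyl carbon C8 bears a methyl group and a hydroxyl group and is doubly bonded to O5. The other is methyl formimidate, `[H]/N=[CH:1]/[O:9]C`. Its C1 carries one hydrogen, is doubly bonded to a nitrogen that has a hydrogen of its own, and is singly bonded to O9, the oxygen of the methoxy group. C1-O9 breaks, and O9-C8 forms, which joins the methoxy oxygen of the one molecule to the carboxyl carbon of the other. C1-O5 forms in the same step, which joins the carbonyl oxygen of acetic acid to the imine carbon, and C8-O5 drops to a single bond. At the saddle point the reacting atoms C1, O5, C8 and O9 form a ring of four atoms. In the product, `[H]/N=[CH:1]/[O:5][C:8](C)(O)[O:9]C`, O5 is the new link between C1 and C8: C1 now bears O5 in place of O9, and C8 bears the methyl group, the hydroxyl group, O5 and O9. Geometries from B3LYP-D3(BJ)/def2-SVP; on them electronic energies in the gas phase, barriers from the separated molecules. This step's barrier reads 62.2 kcal/mol at B3LYP/def2-SVP and 56.9 kcal/mol at B3LYP-D3(BJ)/def2-SVP, a move by -5.3 kcal/mol. For that change the class's median is -4.5 kcal/mol over 102 steps computed alike; eight of ten lie between -6.0 kcal/mol and -3.7 kcal/mol; this step lies inside that span. Take the barrier at B3LYP/def2-SVP of a next step computed alike and add the median of its class; the barrier at B3LYP-D3(BJ)/def2-SVP should lie within 1.5 kcal/mol of that: it held in eight of ten or more of these steps. If nothing is added, this step's barrier at B3LYP/def2-SVP is 5.3 kcal/mol off the one at B3LYP-D3(BJ)/def2-SVP; once the median is added the distance is 0.8 kcal/mol (the sum: 57.7 kcal/mol): within the allowance. This step is one of the 102 steps counted.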